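What barrier does the step `C[C:4]1=[C:2](C#N)[CH2:6]S[CH2:7]1>>C[c:4]1[c:2](C#N)[cH:6]s[cH:7]1.[H][H]` have, and where does it stand among the steps of its class?

As drawn, from left to right, this step is a loss of dihydrogen from a five-membered ring (a 1,4-elimination across the ring).

The reacting carbons C6 and C7 are the two ring methylene groups, and the sulfur atom stands between them. C6 carries H6 and one further hydrogen and is bonded to C2, which bears the cyano group. C7 carries H7 and one further hydrogen and is bonded to C4, which bears the methyl group. C2 and C4 share the one ring double bond of this dihydrothiophene. The bonds C6-H6 and C7-H7 break, and H6-H7 forms as dihydrogen, the second product. C2-C4 drops to a single bond, while C6-C2 and C4-C7 each rise to a double bond. The new ring is a thiophene, and C6 and C7 now each bear one hydrogen.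

The geometries come from B3LYP-D3(BJ)/def2-SVP; the barriers, electronic energies in the gas phase, count from the reactant at its lowest located minimum. -1.1 kcal/mol: by so much this step's barrier moves from M06-2X/def2-TZVP, 65.3 kcal/mol, to ωB97M-V/def2-TZVP, 64.2 kcal/mol. The median move among 266 steps of its class computed alike is -1.1 kcal/mol; eight of ten moves range from -1.7 kcal/mol to -0.9 kcal/mol: this step lies inside that span. What to allow for on a next step of this class computed alike: 0.6 kcal/mol around the barrier at M06-2X/def2-TZVP with the class's median added, as in eight of ten or more of these steps. Taken as it is, this step's barrier at M06-2X/def2-TZVP misses the one at ωB97M-V/def2-TZVP by 1.1 kcal/mol; the sum with the median is 64.2 kcal/mol, 0.0 kcal/mol the distance left: within the allowance. This step is one of the 266 steps counted.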